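Start with what is drawn: `FC(F)(F)O[C:8](=[CH:1]/[CH:11]=[CH2:5])/[CH:3]=[CH:10]\[CH3:9]>>FC(F)(F)O[C:8](/[CH:1]=[CH:11]\[CH3:5])=[CH:3]/[CH:10]=[CH2:9]`. Which groups sit on or next to the reacting atoms? H9 is one of the methyl hydrogens on C9, and C9 is bonded to C10. C5 is the methylene end, bonded to C11. The trifluoromethoxy group sits on C8, the middle carbon of the chain from C9 to C5.

What has to change? The H9-C9 bond breaks and the H9-C5 bond forms. Along the chain, C9-C10 rises to a double bond, C10-C3 drops to a single bond, C3-C8 rises to a double bond, C8-C1 drops to a single bond, C1-C11 rises to a double bond and C11-C5 drops to a single bond.

As drawn, from left to right, this step is a [1,7]-sigmatropic hydrogen shift.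

What would you forecast from the structures alone? The forecaster reasoned that the chain was symmetric about C8 apart from the methyl and methylene ends that swap roles. It expected the cis and trans relations around the new double bonds to make a slight difference (a mistake, since reactant and product are the same molecule, with the same double-bond geometries), and it expected the two sides to lie practically level in energy. The forecaster reasoned that the barrier should be governed by the cost of coiling the chain into a helical geometry and of partly breaking the carbon-hydrogen bond. The forecaster thought the oxygen on C8 should ease the transfer slightly, but that its trifluoromethyl group should dampen the effect.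

How high is the climb, then? Barriers are counted from the reactant at its lowest located minimum; unless something else is named they are given in electronic energy, in the gas phase, at ωB97M-V/def2-TZVP//B3LYP-D3(BJ)/def2-SVP. The calculation gives a barrier of 25.9 kcal/mol in electronic energy above the reactant at its lowest located minimum at ωB97M-V/def2-TZVP//B3LYP-D3(BJ)/def2-SVP in the gas phase. The blind forecast of 24.0 kcal/mol for the barrier in electronic energy above the reactant at its lowest located minimum at ωB97M-V/def2-TZVP//B3LYP-D3(BJ)/def2-SVP in the gas phase was 1.9 kcal/mol too low, which counts as a hit.

Does the starting point of the count matter? You can also start at the minimum at the reactant end of the path, and then you read a barrier of 23.1 kcal/mol in electronic energy above the minimum at the reactant end of the path at ωB97M-V/def2-TZVP//B3LYP-D3(BJ)/def2-SVP in the gas phase.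

Now keep the same geometries and go to other levels: with the saddle point and the minima on both sides kept as optimised at B3LYP-D3(BJ)/def2-SVP, the barrier in electronic energy above the reactant at its lowest located minimum in the gas phase comes to 20.7 kcal/mol at B3LYP-D3(BJ)/def2-SVP, 18.9 kcal/mol at PBE0-D3(BJ)/def2-SVP, 23.3 kcal/mol at ωB97X-D/6-311+G(d,p) and 25.9 kcal/mol at ωB97M-V/def2-TZVP. What does each change do, set against the level of the geometries? In electronic energy in the gas phase, the change from B3LYP-D3(BJ)/def2-SVP to PBE0-D3(BJ)/def2-SVP//B3LYP-D3(BJ)/def2-SVP lowers the barrier, counted from the reactant at its lowest located minimum, by 1.8 kcal/mol. And for the next pair of levels? In electronic energy in the gas phase, the change from B3LYP-D3(BJ)/def2-SVP to ωB97X-D/6-311+G(d,p)//B3LYP-D3(BJ)/def2-SVP raises the barrier, counted from the reactant at its lowest located minimum, by 2.6 kcal/mol.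

Where does the step lead? The path ends with a 0.6 kcal/mol reaction energy in electronic energy between the minima at the two ends of the path at ωB97M-V/def2-TZVP//B3LYP-D3(BJ)/def2-SVP in the gas phase. The geometry's own level has a 0.7 kcal/mol reaction energy in electronic energy between the minima at the two ends of the path at B3LYP-D3(BJ)/def2-SVP in the gas phase. The two sides show a 0.0 kcal/mol reaction energy in electronic energy between the separate, relaxed molecules of the two sides at ωB97M-V/def2-TZVP//B3LYP-D3(BJ)/def2-SVP in the gas phase. The blind forecast of 0.3 kcal/mol for the reaction energy in electronic energy between the separate, relaxed molecules of the two sides at ωB97M-V/def2-TZVP//B3LYP-D3(BJ)/def2-SVP in the gas phase was 0.3 kcal/mol too high, which counts as a hit.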